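In `c1ccc(-[c:3]2nc[cH:4][n:9][n:6]2)cc1.C[C:1]#[C:2]Br>>C[c:1]1[c:3](-c2ccccc2)nc[cH:4][c:2]1Br.[N:9]#[N:6]`, the bonds C3-C1 and C4-C2 have to be made, and the bonds C3-N6 and N9-C4 have to be broken.

The step drawn here, read from left to right, is a Diels-Alder reaction of a triazine or pyridazine with an alkyne in which dinitrogen leaves in the same kinetic step.

From the saddle point the path followed at this level leads down to the aromatic ring and dinitrogen and passes the bicyclic adduct's geometry without stopping at a minimum.

What is `c1ccc(-[c:3]2nc[cH:4][n:9][n:6]2)cc1`? It is a triazine, a six-membered ring of three carbon atoms and three nitrogen atoms. From C3 the ring runs through an unlabelled nitrogen, an unlabelled carbon bearing hydrogen, then C4, N9 and N6, and N6 is bonded to C3. C3 carries a phenyl group and C4 carries a hydrogen atom.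

What is `C[C:1]#[C:2]Br`? It is an alkyne with three carbon atoms. C1 and C2 are the two ends of its triple bond. C1 bears a methyl group and C2 bears a bromine atom.

Which atoms pair up? C1 bonds to C3, the ring carbon with the phenyl group, and C2 bonds to C4, the ring carbon with the hydrogen. C3 and C4 stand opposite each other in the ring, with N6 and N9 between them on one side and the unlabelled nitrogen and carbon on the other.

What leaves? With C3-N6 and N9-C4 broken, N6 and N9 form a molecule of their own, dinitrogen, joined by a triple bond.

What is new in the product? It holds a pyridine ring with one nitrogen atom, and C1 and C2 are ring atoms in it. C3 is bonded to C1 in place of N6, and C4 is bonded to C2 in place of N9. The methyl group on C1 stands beside the phenyl group on C3, and the bromine on C2 stands beside the hydrogen on C4.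

Both barriers count from the separated molecules, at B3LYP-D3(BJ)/def2-SVP, with geometries and harmonic frequencies of that level, as ideal gases at 298.15 K and 1 atm each; in this class two molecules meet at the saddle point. A Gibbs free energy of activation adds to the electronic barrier the changes in zero-point energy, thermal enthalpy and, times minus the temperature, entropy. This step's barrier goes from 19.8 kcal/mol in electronic energy to 32.9 kcal/mol in free energy: by +13.1 kcal/mol. At the saddle point the two partners travel and tumble as one body; the free motion that is lost shows in the entropy term, +13.0 kcal/mol by itself.

40 of this class's steps give a median correction of +13.8 kcal/mol; their middle four fifths span +12.2 kcal/mol to +14.7 kcal/mol; the step told here lies inside that range. An estimate for a further step of the class: its electronic barrier and 13.8 kcal/mol on top, give or take 1.6 kcal/mol; at least four counted steps in five bear that out. The rule's answer for this step is 33.6 kcal/mol, the calculated barrier 32.9 kcal/mol; they part by 0.7 kcal/mol: inside the margin.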